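Start with what sits on the reacting atoms in `C[CH:1]=[N+:4]=[N-:9].C/[CH:8]=[N:5]/c1ccc(Cl)cc1>>C[C@@H:1]1[N:4]=[N:9][N:5](c2ccc(Cl)cc2)[C@@H:8]1C`. The step drawn here, read from left to right, is a 1,3-dipolar cycloaddition of a diazo compound to an imine. On the diazo partner, C1 carries a methyl group and one hydrogen and is bonded to N4, the middle nitrogen with the formal plus charge; N9 is the end nitrogen with the formal minus charge and has no substituent. On the imine, C8 carries a methyl group and one hydrogen, and N5, at the other end of the double bond, carries a phenyl ring with a chlorine para to the nitrogen. Two bonds form: C1-C8 joins the carbon of the diazo partner to the imine carbon, and N9-N5 joins the end nitrogen to the imine nitrogen. C1-N4 drops to a single bond, and C8-N5 drops to a single bond. The product ring runs through C1, N4, N9, N5 and C8. In it N5 has three single bonds, to N9, C8 and the aryl carbon, and neither formal charge remains. C1 and C8 are stereocentres in the product, each with its methyl group and hydrogen, and the drawing gives both a defined configuration. The geometries are those optimised in the gas phase, and a solvent model enters by single-point energies on them; barriers are told in electronic energy, at B3LYP-D3(BJ)/def2-SVP; a barrier is counted from the separated molecules. In a conductor-like polarizable continuum model of acetonitrile this step's barrier is 10.5 kcal/mol; in the SMD (solvation model based on density) continuum model of acetonitrile it is 10.0 kcal/mol: the change of model shifts the barrier by -0.5 kcal/mol. In the class as counted, 65 steps, the shifts centre on a median of -0.9 kcal/mol, with eight of ten inside -1.5 kcal/mol to -0.4 kcal/mol; this step is one of the counted; it lies within that span. For a further step that belongs to this class, the estimate of the barrier in the SMD model of acetonitrile is the value in the conductor-like model of acetonitrile less 0.9 kcal/mol; the margin on that is 0.6 kcal/mol, the farthest that the span runs from its median; the margin tells how well the one model's barrier can stand in for the other's, nothing on either model's accuracy; the margin of this class is larger than half of its median shift (0.6 kcal/mol against 0.9 kcal/mol): in eight of ten counted steps the barrier shifts the same way, by -1.5 kcal/mol at one end and -0.4 kcal/mol at the other. Taking this step as the case, 10.5 kcal/mol less 0.9 kcal/mol is 9.6 kcal/mol; computed in the SMD model of acetonitrile, the barrier is 10.0 kcal/mol, and that leaves 0.4 kcal/mol, inside the margin; the barrier in the conductor-like model of acetonitrile, left as it is, lies 0.5 kcal/mol from the value computed in the SMD model of acetonitrile.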